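What bonds change in the step `N#[C:7][NH:4]N[CH:5]=[O:3]>>N#[C:7][O:3][CH:5]1N[NH:4]1`, what does its barrier come to in two kinds of calculation, and where does it stand among its like? Two bonds have to be made, N4-C5 and C7-O3, one has to be broken, N4-C7, and C5-O3 drops to a single bond. Its class: steps of two public data sets, computed anew, in which bonds between the same elements form, break and change their order in the same pattern. The reactant is a hydrazine with a cyano group on one nitrogen and a formyl group on the other. N4 is the nitrogen with the cyano group: it bears one hydrogen, the cyano carbon C7 and the other nitrogen of the chain. That other nitrogen has no label; it bears one hydrogen and is bonded to N4 and to C5, and these two connections stand on both sides of the reaction. C5 is the formyl carbon: it bears one hydrogen and a double bond to O3, and O3 bears nothing else. C7 carries a triple bond to the terminal nitrogen, and that triple bond also stands on both sides. The cyano group therefore passes from N4 to O3, and N4 is newly bonded to C5. At the saddle point the reacting atoms N4, C5, O3 and C7 form a ring of four atoms. The product holds a new three-membered ring of C5, N4 and the unlabelled nitrogen, a diaziridine; C5 now bears one hydrogen, two ring nitrogens and O3, O3 joins C5 to C7 through single bonds, and N4 keeps its hydrogen. The geometries come from B3LYP-D3(BJ)/def2-SVP; the barriers, electronic energies in the gas phase, count from the minimum at the reactant end of the path. From B3LYP/def2-SVP to B3LYP-D3(BJ)/def2-SVP this step's barrier goes from 89.2 kcal/mol to 88.6 kcal/mol: by -0.6 kcal/mol. Its class, 96 steps computed alike, has a median of -0.3 kcal/mol for that change, with eight of ten from -1.0 kcal/mol to +0.2 kcal/mol: this step lies inside that span. The class's median move, -0.3 kcal/mol, is small: what counts on a next step of this class computed alike is the allowance: the barrier at B3LYP/def2-SVP with the median added came within 0.7 kcal/mol of the barrier at B3LYP-D3(BJ)/def2-SVP in eight of ten or more of these steps. For this step the sum is 88.9 kcal/mol and the barrier at B3LYP-D3(BJ)/def2-SVP 88.6 kcal/mol: 0.3 kcal/mol apart, within the allowance; without the median added the miss is 0.6 kcal/mol; this step is itself among the 96 steps counted.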